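What has to happen to the bonds in `C[c:4]1[cH:5][cH:8]c(=O)o[cH:7]1.O=[N+]([O-])c1ccc([C:6]#[CH:3])cc1>>C[C:4]1=[CH:5][C@H:8]2C(=O)O[C@@H:7]1[CH:3]=[C:6]2c1ccc([N+](=O)[O-])cc1`, and what barrier does the calculation give for it?

Two bonds have to be made, C8-C6 and C7-C3; what has to be given up is bond order in bonds at those same carbons. As drawn, from left to right, this step is a Diels-Alder reaction of a 2-pyrone with an alkyne. The pyrone is a six-membered ring of five carbons and one oxygen, with a carbonyl group on the carbon beside that oxygen. C7 stands on the other side of the ring oxygen and carries a hydrogen; C8 stands beside the carbonyl carbon and also carries a hydrogen. A methyl group sits on C4, the ring neighbour of C7, and C5, which carries a hydrogen, links C4 to C8. The alkyne is terminal: C3 carries a hydrogen, and C6 carries a benzene ring with a nitro group para to the alkyne. C6-C3, drawn triple in the alkyne, is drawn double in the product. C4-C7 drops to a single bond, C8-C5 drops to a single bond, and C5-C4 rises to a double bond. In the product C7 and C8 are bridgeheads, each with its hydrogen, joined by three bridges of two atoms each: C4 and C5, C3 and C6, and the ring oxygen with the carbonyl carbon. Both bridgeheads are drawn as defined stereocentres.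

Barriers are told in electronic energy, at B3LYP-D3(BJ)/def2-SVP; the geometries are those optimised in the gas phase, and a solvent model enters by single-point energies on them; a barrier is counted from the separated molecules. For this step a barrier of 15.7 kcal/mol in the gas phase stands beside one of 15.9 kcal/mol in a conductor-like polarizable continuum model of acetonitrile, and the shift is +0.2 kcal/mol. In the class as counted, 389 steps, this change of medium moves the barrier by +1.3 kcal/mol in the median; +0.4 kcal/mol to +2.2 kcal/mol covers eight of ten steps; this step, itself counted, lies below that span. For a further step that belongs to this class, the barrier in the conductor-like model of acetonitrile is estimated as the one in the gas phase plus 1.3 kcal/mol, in most cases within 0.9 kcal/mol, the farthest that the span runs from its median; such a margin leaves the continuum model's own error aside; with 0.9 kcal/mol of margin on 1.3 kcal/mol, eight cases of ten share the sign of the shift, while its size runs from +0.4 kcal/mol to +2.2 kcal/mol. This step's barrier by the rule is 15.7 kcal/mol plus 1.3 kcal/mol, which is 17.0 kcal/mol; the barrier computed in the conductor-like model of acetonitrile is 15.9 kcal/mol; the two lie 1.1 kcal/mol apart, outside the margin; the barrier in the gas phase, left as it is, lies 0.2 kcal/mol from the value computed in the conductor-like model of acetonitrile: nearer than the rule's estimate.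

How often such an estimate holds was counted on some computed cases of the class; for further cases it may hold less often.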